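We put the step on the board: `CC(C)Oc1ccccc1-[c:6]1[n:9][n:7][n:4](C)[n:8]1>>CC(C)Oc1ccccc1[C:6]#[N+:8][N-:4]C.[N:9]#[N:7]`. The forecaster reasoned that the cost of this step would be the cost of opening a stabilised ring. Let us read the drawing slowly before we go on with that thought. The ring has five atoms, and going round it we meet C6, N9, N7, N4 and N8, with N8 joined back to C6. C6 carries the aryl group, and the ortho position of that aryl group bears the isopropoxy group. N4 carries the methyl group. Two ring bonds break, C6-N9 and N4-N7. N7 and N9 leave the ring as one small molecule, drawn with a triple bond between them. In the other fragment C6 and N8 are drawn with a triple bond, N8 has a positive formal charge and N4 has a negative one.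

The step drawn here, read from left to right, is a loss of dinitrogen from a 2,5-disubstituted tetrazole to a nitrile imine.

We return now to the forecast, and we follow it one question at a time. The forecaster reasoned that the barrier would be set by two costs. The first would be giving up the stabilisation of the ring. The second would be making a reactive, high-energy nitrile imine. It expected the new triple bond of dinitrogen and the entropy of releasing a small molecule to pay that cost back. The forecaster judged that the aryl group and the isopropoxy group would change the estimate only slightly. The forecaster assumed that the methyl group on N4 would be a weak help at the negative end.

What about the two breaking bonds? The forecaster reasoned that C6-N9 would be the more stretched of the two at the transition state. It mistakenly thought that carbon-nitrogen bonds in such a ring would be weaker than the nitrogen-nitrogen bond next to the substituted nitrogen; as a rule they are stronger. It reasoned that the aryl group could stabilise the developing charge at C6. And where on the path would the transition state sit? The forecaster judged that a step costing electronic energy but helped by entropy would have a central transition state.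

Now we turn to the calculation. We take the lengths first and leave the energies for the far end of the board. The two breaking bonds start from C6-N9 measuring 1.37 Å at the reactant end of the path and N4-N7 measuring 1.33 Å. The stretch at carbon brings us to C6-N9 measuring 1.82 Å at the transition state. The forecast of 2.05 Å for C6-N9 is 0.23 Å longer than the calculated value. On the nitrogen-nitrogen bond the optimised structure has N4-N7 measuring 2.10 Å. The forecast of 1.90 Å for N4-N7 is 0.20 Å shorter than the calculated value. The guess that C6-N9 would be the more stretched of the two does not hold: N4-N7 is stretched further.

Beside the lengths we now use a second measure, and by bond order is meant the Wiberg bond order in the IAO basis, by charge the IAO charge, at B3LYP-D3(BJ)/def2-SVP. The two breaking bonds carry a bond order of 0.52 for C6-N9 at the transition state and a bond order of 0.36 for N4-N7. Two other ring bonds carry a bond order of 1.86 for C6-N8 and a bond order of 2.48 for N7-N9. How far has each breaking bond come? C6-N9 has covered 61% of the way to its product bond order, and N4-N7 has covered 72% of the way to its product bond order. The two breaking bonds have made 67% of their change in bond order on average. On the position of the transition state along the path, the blind forecast that the transition state would be central does not hold: the saddle point is late. Along the path the bonds change in one stage.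

Two nitrogen atoms of the ring are worth a look for their charges. The calculation has 0.14 e on N4 at the reactant end of the path and -0.17 e on N4 at the transition state. Its neighbour across the ring has -0.22 e on N9 at the reactant end of the path and -0.08 e on N9 at the transition state.

Now for the energies. Barriers are counted from the reactant at its lowest located minimum; unless something else is named they are given in free energy (low modes after Grimme, 1 atm), in the gas phase, at ωB97M-V/def2-TZVP//B3LYP-D3(BJ)/def2-SVP. We weigh the two sides of the drawing against each other first, and the calculation gives a reaction energy of 7.2 kcal/mol in free energy (low modes after Grimme, 1 atm) between the separate, relaxed molecules of the two sides at ωB97M-V/def2-TZVP//B3LYP-D3(BJ)/def2-SVP in the gas phase. Two continuum media go onto the board next. Going from the gas phase to the SMD (solvation model based on density) continuum model of toluene at B3LYP-D3(BJ)/def2-SVP, in electronic energy, raises the barrier, counted from the reactant at its lowest located minimum, by 2.5 kcal/mol. Going from the gas phase to the SMD (solvation model based on density) continuum model of acetonitrile at B3LYP-D3(BJ)/def2-SVP, in electronic energy, raises the barrier, counted from the reactant at its lowest located minimum, by 4.2 kcal/mol. How high is the barrier itself, method by method? Keeping the structures of the saddle point and of the minima on both sides as B3LYP-D3(BJ)/def2-SVP gave them, the barrier in free energy (low modes after Grimme, 1 atm) above the reactant at its lowest located minimum in the gas phase is 37.4 kcal/mol at B3LYP-D3(BJ)/def2-SVP, 36.1 kcal/mol at B3LYP/6-31G(d), 35.9 kcal/mol at B3LYP-D3(BJ)/6-31G(d), 45.7 kcal/mol at M06-2X/6-31G(d) and 44.8 kcal/mol at ωB97M-V/def2-TZVP. The blind forecast of 38.0 kcal/mol for the barrier in free energy (low modes after Grimme, 1 atm) above the reactant at its lowest located minimum at ωB97M-V/def2-TZVP//B3LYP-D3(BJ)/def2-SVP in the gas phase lies 6.8 kcal/mol under the calculated value.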